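What can be read off the drawings before anything is computed? The dienes `[CH2:9]=[CH:6]/[CH:4]=[CH:1]/OC` and `[CH2:9]=[CH:6]/[CH:4]=[CH:1]/C` differ in one group, and that group sits on C1, an atom that gains a bond: methoxy in one member, methyl in the other. The partner `O=C1[CH:8]=[CH:3]CO1` is the same in both, with C8 next to the carbonyl carbon and C3 next to the ring methylene that carries the oxygen. Two bonds form, C9-C8 and C1-C3, while C8-C3, C9-C6 and C4-C1 drop to single bonds and C6-C4 rises to a double bond.

What might one conclude from the drawings alone? The forecaster reasoned that the methoxy oxygen would push lone-pair density into the diene. A methyl group should donate only weakly and should do little to polarise the diene. The forecaster argued that the stronger donor would narrow the orbital gap with the lactone more. The forecaster concluded that the methoxy member would have the lower barrier, and it expected a clear gap between the two.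

Unless something else is named, an energy here is an electronic energy at ωB97M-V/def2-TZVP on geometries from B3LYP-D3(BJ)/def2-SVP in the gas phase, and a barrier is counted from the separated molecules. The blind forecast that the methoxy member would have the lower barrier does not hold: the barrier in electronic energy above the separated molecules at ωB97M-V/def2-TZVP//B3LYP-D3(BJ)/def2-SVP in the gas phase for the methyl member, 19.9 kcal/mol, is lower than that for the methoxy member, 22.1 kcal/mol. As for the size of the gap, the blind forecast of 3.5 kcal/mol for the gap by which the methoxy member would lie below the other, both barriers taken in electronic energy above the separated molecules at ωB97M-V/def2-TZVP//B3LYP-D3(BJ)/def2-SVP in the gas phase, came out 5.7 kcal/mol too large. What does the change of group do to the barrier, counted from one member to the other? The barrier in electronic energy above the separated molecules at ωB97M-V/def2-TZVP//B3LYP-D3(BJ)/def2-SVP in the gas phase of the methoxy member lies 2.2 kcal/mol above that of the methyl member.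

The next thing to know is how far each new bond has come at the transition state, and what charge the reacting atoms carry there. The bond orders are of Wiberg's kind, in the IAO basis and the charges are IAO charges, at B3LYP-D3(BJ)/def2-SVP. Start with C1-C3 and the atoms of the other new bond: the two members are about the same in the share of its change in bond order that C1-C3 has made, the charge on C9 and the charge on C8, all at the transition state. Then C9-C8 itself: the share of its change in bond order that C9-C8 has made at the transition state of the methyl member, 32%, is smaller than that at the transition state of the methoxy member, 38%. Inside the methoxy member, how do the two new bonds compare? C9-C8 and C1-C3 are about equally far along at the transition state of the methoxy member. And where on the path does the transition state stand? The transition state is early in both members.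

Does the group leave a mark on the atom that bears it? The charge on C1 at the transition state of the methoxy member, 0.09 e, is more positive than that at the transition state of the methyl member, -0.10 e. And on C3, the atom that C1 is bonding to? The charge on C3 at the transition state of the methoxy member, -0.17 e, is more negative than that at the transition state of the methyl member, -0.14 e.

Where does the step end? The reaction energy in electronic energy between the separate, relaxed molecules of the two sides at ωB97M-V/def2-TZVP//B3LYP-D3(BJ)/def2-SVP in the gas phase for the methoxy member, -38.1 kcal/mol, is higher than that for the methyl member, -40.3 kcal/mol. One check remains, with the method that supplied the geometries: the barrier in electronic energy above the separated molecules at B3LYP-D3(BJ)/def2-SVP in the gas phase for the methyl member, 13.4 kcal/mol, is lower than that for the methoxy member, 15.5 kcal/mol.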